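`c1(-c2c([nH]ncc2)=O)c[c:2]([c:3](cc1)C)[NH:6][C:7](=[O:5])[C:4]1[C@@H](CC(=O)N(C)[CH:8]=1)c1ccc(cc1)F`

The part that moves is the amide link C7-N6, which joins the carbonyl at C7 to a nitrogen carrying an aryl ring.

`c1(-c2c([nH]ncc2)=O)c[c:2]([c:3](cc1)C)[NH:6][C:7](=[O:5])[C:4]1[C@@H](CC(=O)N(C)[CH:8]=1)c1ccc(cc1)F`

The step is a turn around the bond from carbon to nitrogen in an N-aryl amide. On the carbonyl side, C7 hangs from C4 of a six-membered ring that holds a methylated nitrogen and a fluorophenyl group. On the nitrogen side, N6 carries H6 and C2 of the aryl ring, which bears a methyl on C3 and a second, nitrogen-containing ring further round. In the form it leaves C2 stands on the side of O5, and in the form it reaches H6 does. OrbMol v2 (a neural network potential) produced both geometries and energies.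

The forecaster had a note on the starting form, the drawing and the kind of step, and no number. It reasoned that the turn broke the donation of the N6 lone pair into the carbonyl, and that this donation was already weakened: the aryl ring competed for the pair, though the ortho methyl limited that, and the ring nitrogen fed the carbonyl through C8 and C4. It therefore placed the barrier below that of a simple alkyl amide. It judged that the crowding at C4 and the methylated aryl group destabilised the start but also hindered passage, and that these effects roughly cancelled. It took the end to lie uphill, as the aryl group met the vinyl carbon and ring, dipoles paid a penalty, and any weak contact of H6 was lost. At the saddle it pictured the lone pair perpendicular to the carbonyl system, with N6 pyramidalising and C7-N6 stretching.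

Now for the calculation. OrbMol v2 was trained to match ωB97M-V/def2-TZVPD. Start with the groups on N6. The torsion O5-C7-N6-H6 runs from about 180° through 82° at the saddle to about 5°. The torsion O5-C7-N6-C2 moves from about -5° in the form it leaves to -54° at the saddle point and to about -155° in the form it reaches. At the transition state both groups on N6 lean toward O5, one on each face of the carbonyl plane. The angle sum at N6 goes from 360° in the form it leaves to about 345° at the saddle point and to 358° in the form it reaches. Then look at the neighbouring bonds. A turn about C2-N6 comes with the motion: the twist about C2-N6 (zero when flat) reads about 35° at the saddle point, against about 65° in the form it leaves and about 30° in the form it reaches. C7-C4 turns as well on the way: the departure from flat about C7-C4 moves from about 50° in the form it leaves to about 25° at the transition state and to about 40° in the form it reaches.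

Gas-phase electronic energy is meant, counted from the first minimum. The turn climbs a barrier of 10.1 kcal/mol. The path was followed from a single initial conformer. The guess of 15.0 kcal/mol for the barrier was 4.9 kcal/mol too high. The end lies 1.2 kcal/mol above the start. The guess of 4.0 kcal/mol for the end minus the start was 2.8 kcal/mol too high. The path also holds a return barrier of 8.9 kcal/mol. Only one of the two ways over the top was computed. A final reading finishes the note. C7-N6 is 1.36 Å in the form it leaves, 1.45 Å at the saddle and 1.39 Å in the form it reaches. On the axis at the saddle point the forecaster named 1.44 Å, which is 0.01 Å too short.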